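`C[Si](C)(C)C[C:2]1=[C:6](C#N)[C@@H:4]2O[C@H:9]1[CH:8]=[CH:3]2>>C[Si](C)(C)C[C:2]#[C:6]C#N.o1[cH:4][cH:3][cH:8][cH:9]1`

`COc1ccccc1[C:2]1=[C:6](C#N)[C@H:4]2O[C@@H:9]1[CH:8]=[CH:3]2>>COc1ccccc1[C:2]#[C:6]C#N.o1[cH:4][cH:3][cH:8][cH:9]1`

The two reactions shown share their class: either one, taken from left to right as drawn, is a retro-Diels-Alder loss of an alkyne from a 7-oxanorbornadiene to a furan.

The (trimethylsilyl)methyl member and the 2-methoxyphenyl member share one ring system on the left-hand side and one furan on the right-hand side. On the left stands a single bicyclic molecule: a carbocycle of C2, C6, C4, C3, C8 and C9, with an oxygen bridge between C4 and C9. It carries two carbon-carbon double bonds, C2-C6 and C3-C8, and a cyano group on C6. On the right stand two separate molecules: furan, whose ring holds the bridge oxygen with C4, C3, C8 and C9, and an alkyne built on C2 and C6.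

Two bonds break: C4-C6 and C9-C2. No pair of atoms that is unbonded on the left is bonded on the right. C2-C6 rises to a triple bond. In the furan, C4-C3 and C8-C9 each rise to a double bond, and C3-C8 drops to a single bond.

The one group that is changed sits on C2. In the (trimethylsilyl)methyl member, a methylene carbon bearing the trimethylsilyl group is bonded to C2. In the 2-methoxyphenyl member, a benzene ring is bonded to C2, with a methoxy group on the ring carbon next to the point of attachment. On both sides the group stands directly on C2, an atom whose bonds change: on the ring double bond at the left, on the alkyne at the right. The silicon atom and the methoxy group stand further off. The furan carries no part of the changed group.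

The four numbers rest on the structures optimised at B3LYP-D3(BJ)/def2-SVP; which member has the lower, that is the more negative, reaction energy is said only for differences above 1.0 kcal/mol; both reaction energies are defined alike: the difference between the separate, relaxed molecules of the two sides, with the left-hand side subtracted; the four reaction energies are electronic energies, computed for the gas phase.

At B3LYP-D3(BJ)/def2-SVP, 12.8 kcal/mol is computed as the reaction energy of the (trimethylsilyl)methyl member, 13.8 kcal/mol as that of the 2-methoxyphenyl member: a difference of 1.0 kcal/mol, too close to call.

At ωB97M-V/def2-TZVP the (trimethylsilyl)methyl member shows a reaction energy of 16.7 kcal/mol, the 2-methoxyphenyl member one of 18.0 kcal/mol; the (trimethylsilyl)methyl member's reaction energy is the lower of the two, by 1.3 kcal/mol.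

The difference, the 2-methoxyphenyl member's reaction energy less the (trimethylsilyl)methyl member's, is itself a reaction energy: that of a formal exchange, the 2-methoxyphenyl member's reaction run forwards and the (trimethylsilyl)methyl member's run backwards.

On going from B3LYP-D3(BJ)/def2-SVP to ωB97M-V/def2-TZVP the reaction energy of the (trimethylsilyl)methyl member shifts by +3.9 kcal/mol, the one of the 2-methoxyphenyl member by +4.2 kcal/mol; the difference was +1.0 kcal/mol and becomes +1.3 kcal/mol: a change of 0.3 kcal/mol.

From 157 reactions of this class 202 pairs were formed and counted: the median sizes are 1.8 kcal/mol for the shift of a reaction energy and 0.4 kcal/mol for the change of a difference; in eight pairs out of ten the change stays at 1.2 kcal/mol or less; a lower member can be named at B3LYP-D3(BJ)/def2-SVP in 108 pairs: at ωB97M-V/def2-TZVP the same member is lower in 98, the other in none, and the call is too close in 10; this pair is one of the pairs counted for the class.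

If a pair is a new one of this class, the difference at ωB97M-V/def2-TZVP can be put equal to the one at B3LYP-D3(BJ)/def2-SVP, a rule that is off by 1.2 kcal/mol or less eight times out of ten; in 98 of the 108 ranked pairs the lower member stays the same; a difference changes by 0.4 kcal/mol in the median, a reaction energy on its own shifts by 1.8 kcal/mol: at least twice as much; the 1.2 kcal/mol reflects how the differences scatter, not how accurate either level is.

This pair's own difference changes by 0.3 kcal/mol between the two settings, within the rule's 1.2 kcal/mol; at B3LYP-D3(BJ)/def2-SVP no lower member can be named, while at ωB97M-V/def2-TZVP the (trimethylsilyl)methyl member lies lower.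

How often such an estimate holds was counted on some computed cases of the class; for further cases it may hold less often.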